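In `N#C[C:4]1(C#N)[CH2:7][N:5]1c1ccccc1F>>N#C[C-:4](C#N)[N+:5](c1ccccc1F)=[CH2:7]`, C4-C7 breaks and N5-C7 rises to a double bond. What can be read from the drawn structures alone? The reactant holds a three-membered ring. C4 carries both cyano groups, N5 carries a fluorophenyl group, and C7 is a methylene end bonded to C4 and N5. On the right-hand side the ring is gone: C4 bears a formal negative charge, N5 bears a formal positive charge, and C7 is bonded to N5 and to its two hydrogens. As drawn, from left to right, this step is a ring opening of an aziridine to an azomethine ylide.

Before anyone quotes a barrier for this step, a sceptic has questions. How high is the saddle point? From which point is the climb counted? Does the answer move when the level of theory changes on the same geometries? And does it move when a continuum surrounds the molecule? A bare number answers none of these until its terms are stated.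

The terms come first: unless something else is named, an energy here is an electronic energy at ωB97M-V/def2-TZVP on geometries from B3LYP-D3(BJ)/def2-SVP in the gas phase, and a barrier is counted from the reactant at its lowest located minimum. With those terms fixed, what is the height? This step has a 34.0 kcal/mol barrier in electronic energy above the reactant at its lowest located minimum at ωB97M-V/def2-TZVP//B3LYP-D3(BJ)/def2-SVP in the gas phase.

That figure names its own zero, and a zero deserves checking. One molecule enters here, so separated partners play no part in the count. The path has a minimum at its reactant end, a starting point of its own. What does the count give from there? The same saddle point carries a 33.7 kcal/mol barrier in electronic energy above the minimum at the reactant end of the path at ωB97M-V/def2-TZVP//B3LYP-D3(BJ)/def2-SVP in the gas phase.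

Now hold the geometries still and change only the method behind the energy. What does each level give? The barrier in electronic energy above the reactant at its lowest located minimum in the gas phase, always with the saddle point and the minima on both sides as optimised at B3LYP-D3(BJ)/def2-SVP, comes to 25.9 kcal/mol at B3LYP-D3(BJ)/def2-SVP, 34.2 kcal/mol at M06-2X/def2-TZVP, 31.6 kcal/mol at ωB97X-D/def2-SVP and 34.0 kcal/mol at ωB97M-V/def2-TZVP. How far does each move from the level that made the geometries? Going from B3LYP-D3(BJ)/def2-SVP to M06-2X/def2-TZVP//B3LYP-D3(BJ)/def2-SVP, in electronic energy in the gas phase, raises the barrier, counted from the reactant at its lowest located minimum, by 8.3 kcal/mol. Going from B3LYP-D3(BJ)/def2-SVP to ωB97X-D/def2-SVP//B3LYP-D3(BJ)/def2-SVP, in electronic energy in the gas phase, raises the barrier, counted from the reactant at its lowest located minimum, by 5.7 kcal/mol.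

The medium remains to be tested, with two solvents and two continuum models for each. What happens to the count in the first solvent? Going from the gas phase to a conductor-like polarizable continuum model of acetonitrile at B3LYP-D3(BJ)/def2-SVP, in electronic energy, lowers the barrier, counted from the reactant at its lowest located minimum, by 1.5 kcal/mol, and going from the gas phase to the SMD (solvation model based on density) continuum model of acetonitrile at B3LYP-D3(BJ)/def2-SVP, in electronic energy, lowers the barrier, counted from the reactant at its lowest located minimum, by 1.5 kcal/mol. And in the second solvent? Going from the gas phase to a conductor-like polarizable continuum model of toluene at B3LYP-D3(BJ)/def2-SVP, in electronic energy, moves the barrier, counted from the reactant at its lowest located minimum, by 0.8 kcal/mol, which counts as about the same, and going from the gas phase to the SMD (solvation model based on density) continuum model of toluene at B3LYP-D3(BJ)/def2-SVP, in electronic energy, lowers the barrier, counted from the reactant at its lowest located minimum, by 1.2 kcal/mol.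

Where does the step lead? The path ends with a reaction energy of 7.9 kcal/mol in electronic energy between the minima at the two ends of the path at ωB97M-V/def2-TZVP//B3LYP-D3(BJ)/def2-SVP in the gas phase. The calculation also gives a reaction energy of -0.4 kcal/mol in electronic energy between the minima at the two ends of the path at B3LYP-D3(BJ)/def2-SVP in the gas phase.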